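Which bonds change when this ester comes apart, and how high is the barrier?

The bonds change in a ring of six reacting atoms at the saddle point, and the reaction as drawn names them: `CNC(=O)[CH2:5][CH2:9][O:3][C:1](C)=[O:2]>>CNC(=O)[CH:5]=[CH2:9].C[C:1](=[O:3])[OH:2]`. The step drawn here, read from left to right, is an ester pyrolysis (syn elimination of an acid from a carboxylic or carbonic ester). Going round that ring from C5, the atoms are H5, O2, C1, O3 and C9, and C9 closes the circuit through its bond to C5.

Start with the reactant, `CNC(=O)[CH2:5][CH2:9][O:3][C:1](C)=[O:2]`. It is an acetate ester carrying a methylamide group at the far end of a two-carbon chain. C5 is the chain carbon bonded to the amide carbonyl carbon, and it bears H5 and one further hydrogen. C9 is the chain carbon bonded to the ester oxygen O3, and it bears two hydrogens. O3 links C9 to C1, the carbonyl carbon of the acetate group. C1 also carries a methyl group and the doubly bonded oxygen O2.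

Now take the bonds one at a time. H5-C5 breaks, and H5-O2 forms. C9-O3 breaks as well, which detaches the whole acetate unit from the chain. C5-C9 rises to a double bond, and that gives `[CH2:9]=[CH:5]C(=O)NC`, an acrylamide with the methylamide group on C5 and a bare methylene end at C9. O3-C1 rises to a double bond and C1-O2 drops to a single bond, and that gives `C[C:1](=[O:3])[OH:2]`, acetic acid, in which O3 is now the carbonyl oxygen and O2 the hydroxyl oxygen bearing H5. The methyl group on C1 and the methylamide group on C5 stay as drawn throughout.

Both barriers count from the reactant at its lowest located minimum, at B3LYP-D3(BJ)/def2-SVP in the gas phase, with geometries and harmonic frequencies of that level; in this class one molecule passes through the saddle point. The energy that vibrations keep at absolute zero, the zero-point energy, differs between starting point and saddle point: that difference is added. A correction of -5.1 kcal/mol leads from 46.3 kcal/mol in electronic energy to 41.2 kcal/mol with zero-point energy. 208 reactions of the class are counted: their median correction is -4.7 kcal/mol, and four of five run from -5.1 kcal/mol to -4.2 kcal/mol. Among these reactions a correction of -4.7 kcal/mol brought the electronic barrier to the one with zero-point energy, within a margin of 0.5 kcal/mol, in at least four cases in five. For this reaction the median correction gives 41.6 kcal/mol, the computed barrier 41.2 kcal/mol: a gap of 0.4 kcal/mol, inside the margin.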